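`C[SiH:5](C)[C@@H:7]1[CH:3]=[CH:9][CH:2]=[C:6]1Br`

A dimethylsilyl group sits on C7 of a five-membered carbon ring, with a bromine on the neighbouring ring carbon C6. The other ring neighbour of C7 is C3, which carries just a hydrogen. The step as drawn: `C[SiH:5](C)[C@@H:7]1[CH:3]=[CH:9][CH:2]=[C:6]1Br>>C[SiH:5](C)[C@H:3]1[CH:7]=[C:6](Br)[CH:2]=[CH:9]1`. The step drawn here, read from left to right, is a [1,5]-sigmatropic shift of a silyl group around a cyclopentadiene ring.

Start with the reactant. C7 is the one saturated ring carbon: it holds Si5, a hydrogen and its two ring neighbours, and it is a stereocentre as drawn. The other four ring carbons make up the diene, with double bonds C3-C9 and C2-C6 linked by the single bond C9-C2. Bromine stands on one end of that diene, at C6, and C3 is the other end. C9 and C2 each carry a hydrogen. Si5 holds two methyl groups and a hydrogen, and all three stay on it through the step. There is one molecule on each side of the arrow, with the same atoms.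

Now the bonds. One bond breaks and one forms, both at silicon: Si5-C7 breaks and Si5-C3 forms. The silicon lands on the ring neighbour of C7 that holds no bromine. Four ring bonds change with it: C7-C6 rises to a double bond, C9-C2 rises to a double bond, C3-C9 drops to a single bond and C2-C6 drops to a single bond.

New in the product: C3 is the saturated ring carbon and the stereocentre, holding Si5 and a hydrogen, and the bromine-bearing C6 is double-bonded to C7, which carries a hydrogen.

Geometries from B3LYP-D3(BJ)/def2-SVP; on them electronic energies in the gas phase, barriers from the reactant at its lowest located minimum. At B3LYP-D3(BJ)/def2-SVP this step's barrier is 15.4 kcal/mol, at B3LYP-D3(BJ)/def2-TZVP 15.1 kcal/mol: a move by -0.3 kcal/mol. Over 212 steps of the class, computed alike, that change has a median of -0.1 kcal/mol; its middle eight tenths run from -0.5 kcal/mol to +0.3 kcal/mol: this step lies inside that span. A small median move, -0.1 kcal/mol: on a next step of this class computed alike allow for 0.4 kcal/mol around the barrier at B3LYP-D3(BJ)/def2-SVP with the median added: so near the sum came to the barrier at B3LYP-D3(BJ)/def2-TZVP in eight of ten or more of these steps. This step's own sum, 15.3 kcal/mol, misses its barrier at B3LYP-D3(BJ)/def2-TZVP by 0.2 kcal/mol: within the allowance.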